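Let us start with what you can read off the drawing, before any calculation comes in. You have two partners on the board. The first is `COC(=O)C[C:8]#[CH:6]`. Its triple bond is C8-C6. At one end sits C6, which carries one hydrogen and nothing else. At the other end sits C8, which carries a methylene group, and that methylene group is joined to the ester group, so the ester group stands one carbon away from C8. The second partner is `C1CO[BH:3]O1`. There B3 holds H3 and two ring oxygens. The ring in that molecule has five members, and two of them are oxygen.

Here is the step as drawn: `COC(=O)C[C:8]#[CH:6].C1CO[BH:3]O1>>COC(=O)C[C:8](=[CH2:6])[B:3]1OCCO1`. The step drawn here, read from left to right, is a hydroboration of an alkyne by a free monomeric borane, boron and hydrogen adding to one side over four centres.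

Now set the two sides against each other, and you can list the changes for yourself. C8-B3 forms. C6-H3 forms. B3-H3 breaks. That makes two bonds that form and one that breaks. C8-C6 is drawn triple on the left and double on the right. On the right, then, the boron ring sits on C8, next to the methylene group, and C6 is a methylene end that holds the former H3 and its original hydrogen. The four atoms in play are C8, C6, B3 and H3.

The path has a single stage. For the energies, unless the sentence names something else, read every energy as electronic energy at B3LYP-D3(BJ)/def2-SVP in the gas phase and every barrier as measured from the complex of the two partners. For the bonds, the bond orders are of Wiberg's kind, in the IAO basis and the charges are IAO charges.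

Now walk along the path with me, and keep your eyes on the pairs C8 and B3, C6 and H3, B3 and H3. Once 23% of the stretch of the path in which the bonds change lies behind, the electronic energy at B3LYP-D3(BJ)/def2-SVP in the gas phase has come to 26.5 kcal/mol above the complex of the two partners; C8-B3 measures 2.17 Å (bond order 0.21), C6-H3 measures 2.17 Å (0.01), B3-H3 measures 1.21 Å (0.89).

Where on the way does the transition state lie? The transition state lies at 54% of the stretch of the path in which the bonds change.

How far have the three bonds come there? At the transition state the three forming and breaking bonds stand, on average, at 37% of their change in bond order; under 40% counts as early and over 60% as late, so it is early; the per cent of the stretch measures something else, the place on the way.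

And which of the two forming bonds stands further along at that point? At the transition state, C6-H3 is less advanced than C8-B3.

How high is that transition state? The calculation gives a 38.4 kcal/mol barrier above the complex of the two partners, in electronic energy at B3LYP-D3(BJ)/def2-SVP in the gas phase. Beside it stands a 39.3 kcal/mol barrier above the complex of the two partners, in electronic energy at ωB97M-V/def2-TZVP//B3LYP-D3(BJ)/def2-SVP in the gas phase.

Now go on along the path and read C8-B3, C6-H3 and B3-H3 once more. Once 98% of the stretch of the path in which the bonds change lies behind, the electronic energy at B3LYP-D3(BJ)/def2-SVP in the gas phase has come to 3.1 kcal/mol below the complex of the two partners; C8-B3 measures 1.50 Å (bond order 0.90), C6-H3 measures 1.11 Å (0.90), B3-H3 measures 1.98 Å (0.04).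

Mind you, the point at 98% of that stretch is not the path's end: its energy stands 41.7 kcal/mol above the minimum at the product end of the path. The whole step comes with a reaction energy that comes to -44.8 kcal/mol between the minima at the two ends of the path, in electronic energy at B3LYP-D3(BJ)/def2-SVP in the gas phase.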